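Start with what sits on the reacting atoms in `CN(C)C(=O)[CH:5]=[N+:2]=[N-:8].C[C:9]#[C:7]C=O>>CN(C)C(=O)[C@@H:5]1[N:2]=[N:8][C:9](C)=[C:7]1C=O`. C5 carries one hydrogen and the dimethylamide group, and it is joined to N2, with N8 at the far end of the chain. C7 carries the aldehyde group and C9 carries a methyl group. The step drawn here, read from left to right, is a 1,3-dipolar cycloaddition of a diazo compound to an alkyne. Two bonds form, C5-C7 and N8-C9, and C5-N2 drops to a single bond while C7-C9 drops from a triple to a double bond. The product holds a five-membered ring with two nitrogens in it.

How hard should that be? The forecaster reasoned that the amide on C5 would pull electron density from the attacking end of the dipole and slow its attack. It reasoned that the aldehyde would make the alkyne a good acceptor. The forecaster argued that joining C5 to the aldehyde-bearing carbon would leave the pull of the carbonyl not fully used. The forecaster expected a barrier somewhat above those of well-matched partners. For the overall energy change, the forecaster reasoned that trading the triple bond and the diazo unit for two new sigma bonds would make the step run downhill. The forecaster assumed that the tetrahedral C5 would deny the ring some extra stabilisation.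

Now the numbers. The setting, unless another is named: electronic energy, ωB97M-V/def2-TZVP//B3LYP-D3(BJ)/def2-SVP, the gas phase, with a barrier measured from the separated molecules. The calculation finds an 18.7 kcal/mol barrier in electronic energy above the separated molecules at ωB97M-V/def2-TZVP//B3LYP-D3(BJ)/def2-SVP in the gas phase. The blind forecast of 19.0 kcal/mol for the barrier in electronic energy above the separated molecules at ωB97M-V/def2-TZVP//B3LYP-D3(BJ)/def2-SVP in the gas phase lies 0.3 kcal/mol over the calculated value and counts as a hit.

A working chemist rarely stops at bare electronic energy. Zero-point energy comes next, with a 19.9 kcal/mol barrier in electronic energy with zero-point energy above the separated molecules at ωB97M-V/def2-TZVP//B3LYP-D3(BJ)/def2-SVP in the gas phase. The enthalpy of activation is the heat content of the transition state minus that of the starting molecules, with the zero-point and thermal energy of their motions counted in. On that scale the step shows a 19.3 kcal/mol barrier in enthalpy above the separated molecules at ωB97M-V/def2-TZVP//B3LYP-D3(BJ)/def2-SVP in the gas phase. Free energy in its plain harmonic form gives a 33.1 kcal/mol barrier in free energy (harmonic, 1 atm) above the separated molecules at ωB97M-V/def2-TZVP//B3LYP-D3(BJ)/def2-SVP in the gas phase. The treatment of low modes after Grimme gives a 33.6 kcal/mol barrier in free energy (low modes after Grimme, 1 atm) above the separated molecules at ωB97M-V/def2-TZVP//B3LYP-D3(BJ)/def2-SVP in the gas phase. The other standard state gives a 31.2 kcal/mol barrier in free energy (harmonic, 1 M) above the separated molecules at ωB97M-V/def2-TZVP//B3LYP-D3(BJ)/def2-SVP in the gas phase. Combining that standard state with the Grimme treatment gives a 31.7 kcal/mol barrier in free energy (low modes after Grimme, 1 M) above the separated molecules at ωB97M-V/def2-TZVP//B3LYP-D3(BJ)/def2-SVP in the gas phase.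

All of these count from the separated molecules. The other starting point is the complex that the two partners form. From there the climb comes out as a 20.5 kcal/mol barrier in electronic energy above the complex of the two partners at ωB97M-V/def2-TZVP//B3LYP-D3(BJ)/def2-SVP in the gas phase. The free-energy count from the complex gives a 24.4 kcal/mol barrier in free energy (harmonic, 1 M) above the complex of the two partners at ωB97M-V/def2-TZVP//B3LYP-D3(BJ)/def2-SVP in the gas phase.

Where does the step lead? The path ends with a -48.4 kcal/mol reaction energy in electronic energy between the minima at the two ends of the path at ωB97M-V/def2-TZVP//B3LYP-D3(BJ)/def2-SVP in the gas phase. The same path shows a -44.1 kcal/mol reaction energy in electronic energy between the minima at the two ends of the path at B3LYP-D3(BJ)/def2-SVP in the gas phase. The separated molecules give a -52.6 kcal/mol reaction energy in electronic energy between the separate, relaxed molecules of the two sides at ωB97M-V/def2-TZVP//B3LYP-D3(BJ)/def2-SVP in the gas phase. The blind forecast of -40.0 kcal/mol for the reaction energy in electronic energy between the separate, relaxed molecules of the two sides at ωB97M-V/def2-TZVP//B3LYP-D3(BJ)/def2-SVP in the gas phase lies 12.6 kcal/mol over the calculated value.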